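In the diazo compound `CC(=O)[C:6](C)=[N+:1]=[N-:5]`, the carbon C6 carries a methyl group and an acetyl group and is joined by a double bond to N1. The carbonyl carbon of the acetyl group is bonded directly to C6, and the carbonyl oxygen stands outside the list of bonds that change. N1 bears a formal positive charge and is doubly bonded to the terminal N5, which bears a formal negative charge. The partner `Br[C:8]#[CH:9]` is bromoethyne: C8 carries the bromine atom, C9 carries a hydrogen atom, and a triple bond joins these two carbons. The reaction as drawn is `CC(=O)[C:6](C)=[N+:1]=[N-:5].Br[C:8]#[CH:9]>>CC(=O)[C@:6]1(C)[N:1]=[N:5][CH:9]=[C:8]1Br`. The step drawn here, read from left to right, is a 1,3-dipolar cycloaddition of a diazo compound to an alkyne.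

Setting the two sides of the drawing against each other gives the changes in bonding. Two new bonds form. C6-C8 joins the carbon bearing the methyl and acetyl groups to the alkyne carbon bearing bromine. N5-C9 joins the terminal nitrogen to the alkyne carbon bearing hydrogen. C6-N1 drops to a single bond, and C8-C9 drops to a double bond. N1-N5 is drawn as a double bond on both sides of the reaction, while the formal charges on N1 and N5 are absent from the drawn product. Every atom of the two reactants stays in the product `CC(=O)[C@:6]1(C)[N:1]=[N:5][CH:9]=[C:8]1Br`, in which C6, N1, N5, C9 and C8 are linked in a ring. At the transition state, the reacting atoms form a ring of five atoms.

The substituents stay on the atoms that bore them in the reactants. In the product, C6 is bonded to the methyl carbon, the acetyl carbon, N1 and C8, and it is drawn with a defined configuration. The acetyl group remains a substituent on the ring. The bromine atom on C8 stands on the ring carbon next to C6, and the hydrogen atom on C9 stands on the ring carbon next to N5.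

At B3LYP-D3(BJ)/def2-SVP in the gas phase: electronic energies, counted from the complex of the two partners; a bond's progress is the share made of its change in Wiberg bond order between the path's two ends. The barrier comes to 18.0 kcal/mol, the reaction energy to -45.3 kcal/mol. At the saddle point C6-C8 measures 2.30 Å (bond order 0.27) and N5-C9 measures 2.24 Å (bond order 0.28). On the mean the two forming bonds have come 26% of their way at the saddle point; the 233 steps of its class computed alike show a median of 27%, eight of ten between 23% and 30%: this step lies inside that span. Up to a reaction energy of -44.0 kcal/mol, their median, these steps make up the more downhill half, with saddle points at a median of 25%; the other half at 28%: in this class the bonds have come less far at the saddle points of the more downhill steps; this step is of the more downhill half. Three classes computed alike, in the order of their median reaction energies, each with that median and with the median of how far the bonds have come at its saddle points: this step's class, 233 steps: -44.0 kcal/mol, 27%; a hetero-Diels-Alder reaction of a heterodiene with an alkene, 165 steps: -29.0 kcal/mol, 35%; a loss of dihydrogen from a cyclohexa-1,4-diene to an arene, 45 steps: -3.4 kcal/mol, 47%. In this step's class the bonds have come within 4 points of the class's median in eight of ten or more of the steps: so much to allow for on a next step of the class; less far the more downhill that next step is.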